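Two groups sit on the ring of `COC(=O)c1ccccc1-[c:8]1[n:9][n:3][n:6](C)[n:7]1`, each on a reacting atom: a methyl group on N6 and a substituted phenyl group on C8. That phenyl group carries a methyl ester on the ring carbon next to the one joined to C8, so the ester and the other ring occupy neighbouring positions of the benzene ring. The molecule is a tetrazole, a five-membered ring of one carbon and four nitrogens, attached to a six-membered benzene ring. Going round the tetrazole, C8 is joined to N9, N9 to N3, N3 to N6, N6 to N7, and N7 back to C8. N9, N3 and N7 carry no substituent. C8 is flanked by N7 and N9, and N6 by N3 and N7.

The reaction as drawn is `COC(=O)c1ccccc1-[c:8]1[n:9][n:3][n:6](C)[n:7]1>>COC(=O)c1ccccc1[C:8]#[N+:7][N-:6]C.[N:9]#[N:3]`: one molecule gives two. C8-N9 breaks and N6-N3 breaks, and no bond forms between atoms that were apart in the reactant. N9 and N3 leave the ring as `[N:9]#[N:3]`, dinitrogen, whose N3-N9 bond is drawn triple. The three remaining ring atoms stay joined as an open chain in `C[N-:6][N+:7]#[C:8]c1ccccc1C(=O)OC`, a nitrile imine. In this chain the C8-N7 link is drawn as a triple bond, N7 bears a positive formal charge and N6 a negative one. The substituted phenyl group stays on C8, at one end of the chain, and the methyl group stays on N6, at the other end. The methyl ester stays on the benzene ring at its neighbouring position, with its bonds as drawn in the reactant.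

39 reactions that we have computed ourselves make up a card of this reaction's class: each, as drawn, a loss of dinitrogen from a 2,5-disubstituted tetrazole to a nitrile imine, each with a path that joins its two ends; all of them have an acceptor group, an alkyl group or a substituted alkyl group as their varied group; this reaction, of which the same holds, is not among them. The level is ωB97M-V/def2-TZVP//B3LYP-D3(BJ)/def2-SVP in the gas phase, the energies are electronic, and a barrier counts from the minimum at the reactant end of the path. The card's median barrier, 51.5 kcal/mol, serves as the estimate for this reaction; eight of ten of the card's barriers lie between 45.7 kcal/mol and 52.9 kcal/mol. As an estimate for a member left out, the median of the others has a mean absolute error of 2.3 kcal/mol; for 79% of the members it lies within two kcal/mol. For this reaction the calculation gives a barrier of 51.1 kcal/mol. That lies inside the span of the card's middle eight tenths. The estimate missed by 0.4 kcal/mol, too high; that is smaller than the card's mean error of 2.3 kcal/mol. At the saddle point, C8-N9 measures 1.78 Å to 1.83 Å in eight of ten of the card's reactions; the estimate, their median, is 1.81 Å, the calculated length 1.80 Å, 0.01 Å apart; N6-N3 measures 2.13 Å to 2.26 Å in eight of ten of the card's reactions; the estimate, their median, is 2.16 Å, the calculated length 2.12 Å, 0.04 Å apart. The saddle point is late, judged by how far the bond changes have come.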